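As drawn in `COc1ccc(/[CH:9]=[N+:1](/C)[O-:5])cc1.N#C[C:4]#[C:2]C#N>>COc1ccc([C@@H:9]2[N:1](C)[O:5][C:2](C#N)=[C:4]2C#N)cc1`, C9 bears a hydrogen and a para-methoxyphenyl ring, N1 bears a methyl group and O5, and C2 and C4 each bear a cyano group. As drawn, from left to right, this step is a 1,3-dipolar cycloaddition of a nitrone to an alkyne. Two bonds form, C9-C4 and O5-C2. C9-N1 drops to a single bond. The product is a ring of five atoms with a double bond between C2 and C4.

The forecaster reasoned that the para-methoxyphenyl group would raise the highest occupied orbital of the nitrone. It reasoned that the two cyano groups would pull the lowest unoccupied orbital of the alkyne far down. A small frontier gap should then ease the barrier. The forecaster expected the aryl ring to twist partly out of conjugation at C9 at a small cost. The forecaster argued that the pi bonds of the alkyne would be weak against the new sigma bonds. It expected a strong release of energy from that exchange. It thought the cyano groups on the ring double bond would stabilise the product further, along with the neighbouring nitrogen and oxygen. The lost conjugation of the nitrone and the aryl ring should work against this.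

From here on, energies are given in electronic energy at ωB97M-V/def2-TZVP//B3LYP-D3(BJ)/def2-SVP in the gas phase and a barrier is counted from the separated molecules, unless something else is named. The calculation gives a barrier that comes to 4.2 kcal/mol in electronic energy above the separated molecules at ωB97M-V/def2-TZVP//B3LYP-D3(BJ)/def2-SVP in the gas phase. On its height, the blind forecast of 9.0 kcal/mol for the barrier in electronic energy above the separated molecules at ωB97M-V/def2-TZVP//B3LYP-D3(BJ)/def2-SVP in the gas phase lies 4.8 kcal/mol over the calculated value.

The first correction brings a barrier that comes to 4.8 kcal/mol in electronic energy with zero-point energy above the separated molecules at ωB97M-V/def2-TZVP//B3LYP-D3(BJ)/def2-SVP in the gas phase. Enthalpy comes next, with a barrier that comes to 4.4 kcal/mol in enthalpy above the separated molecules at ωB97M-V/def2-TZVP//B3LYP-D3(BJ)/def2-SVP in the gas phase. Free energy opens with a barrier that comes to 15.6 kcal/mol in free energy (harmonic, 1 atm) above the separated molecules at ωB97M-V/def2-TZVP//B3LYP-D3(BJ)/def2-SVP in the gas phase. Its low-mode variant stands at a barrier that comes to 16.6 kcal/mol in free energy (low modes after Grimme, 1 atm) above the separated molecules at ωB97M-V/def2-TZVP//B3LYP-D3(BJ)/def2-SVP in the gas phase. A free energy refers to a chosen standard state, and for dissolved species that state is a fixed concentration of each molecule, the molar scale, whereas for a gas it is a fixed pressure. The molar scale brings a barrier that comes to 13.7 kcal/mol in free energy (harmonic, 1 M) above the separated molecules at ωB97M-V/def2-TZVP//B3LYP-D3(BJ)/def2-SVP in the gas phase. Its low-mode variant stands at a barrier that comes to 14.7 kcal/mol in free energy (low modes after Grimme, 1 M) above the separated molecules at ωB97M-V/def2-TZVP//B3LYP-D3(BJ)/def2-SVP in the gas phase.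

Turning to the level of theory, with the saddle point and the minima on both sides kept as optimised at B3LYP-D3(BJ)/def2-SVP, the barrier in electronic energy above the separated molecules in the gas phase comes to 2.1 kcal/mol at B3LYP-D3(BJ)/def2-SVP, 2.3 kcal/mol at M06-2X/6-31G(d), 6.1 kcal/mol at ωB97X-D/6-311+G(d,p), 3.1 kcal/mol at ωB97X-D/def2-SVP and 4.2 kcal/mol at ωB97M-V/def2-TZVP. Set against the level of the geometries, in electronic energy in the gas phase, the change from B3LYP-D3(BJ)/def2-SVP to M06-2X/6-31G(d)//B3LYP-D3(BJ)/def2-SVP moves the barrier, counted from the separated molecules, by 0.2 kcal/mol: the two values count as about the same. Likewise, in electronic energy in the gas phase, the change from B3LYP-D3(BJ)/def2-SVP to ωB97X-D/def2-SVP//B3LYP-D3(BJ)/def2-SVP moves the barrier, counted from the separated molecules, by 1.0 kcal/mol: the two values count as about the same. For the third comparison, in electronic energy in the gas phase, the change from B3LYP-D3(BJ)/def2-SVP to ωB97X-D/6-311+G(d,p)//B3LYP-D3(BJ)/def2-SVP raises the barrier, counted from the separated molecules, by 4.0 kcal/mol.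

A continuum medium comes last, and the barrier, counted from the separated molecules, moves by 0.7 kcal/mol on the way from the gas phase into a conductor-like polarizable continuum model of acetonitrile, at B3LYP-D3(BJ)/def2-SVP, in electronic energy: the two values count as about the same. With the second model of that solvent, the barrier, counted from the separated molecules, falls by 1.1 kcal/mol on the way from the gas phase into the SMD (solvation model based on density) continuum model of acetonitrile, at B3LYP-D3(BJ)/def2-SVP, in electronic energy. For the other solvent, the barrier, counted from the separated molecules, moves by 0.4 kcal/mol on the way from the gas phase into a conductor-like polarizable continuum model of toluene, at B3LYP-D3(BJ)/def2-SVP, in electronic energy: the two values count as about the same. Its second model completes the series, and the barrier, counted from the separated molecules, moves by 0.3 kcal/mol on the way from the gas phase into the SMD (solvation model based on density) continuum model of toluene, at B3LYP-D3(BJ)/def2-SVP, in electronic energy: the two values count as about the same.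

The step ends with a reaction energy that comes to -41.7 kcal/mol in electronic energy between the minima at the two ends of the path at ωB97M-V/def2-TZVP//B3LYP-D3(BJ)/def2-SVP in the gas phase. The geometry's own level gives a reaction energy that comes to -31.4 kcal/mol in electronic energy between the minima at the two ends of the path at B3LYP-D3(BJ)/def2-SVP in the gas phase. The calculation also reaches a reaction energy that comes to -49.6 kcal/mol in electronic energy between the separate, relaxed molecules of the two sides at ωB97M-V/def2-TZVP//B3LYP-D3(BJ)/def2-SVP in the gas phase. The blind forecast of -45.0 kcal/mol for the reaction energy in electronic energy between the separate, relaxed molecules of the two sides at ωB97M-V/def2-TZVP//B3LYP-D3(BJ)/def2-SVP in the gas phase lies 4.6 kcal/mol over the calculated value.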